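Let us begin with what we have drawn on the board: `Nc1nc(O)c2ncn([CH2:6]C3[C@H](CO)[C@H]3CO)c2n1.O=C1c2ccccc2C(=O)[N:8]1[O:1]>>Nc1nc(O)c2ncn([CH:6]C3[C@H](CO)[C@H]3CO)c2n1.O=C1c2ccccc2C(=O)[N:8]1[OH:1]`. In the substrate, C6 is a methylene carbon bonded to a ring nitrogen of the purine and to the three-membered ring, and it carries H6. In the phthalimide oxyl, N8 stands in a five-membered ring between two carbonyl groups, and O1 sits on N8 with no hydrogen on it. On the right-hand side the former H6 sits on O1, and C6 carries an unpaired electron. So the C6-H6 bond breaks and the H6-O1 bond forms. As drawn, the step is a hydrogen atom transfer to the phthalimide N-oxyl radical.

What can we say from the structures alone? The forecaster had the structures, the changing bonds, the method and what was asked, but no number. The forecaster reasoned that the two carbonyl groups make O1 electron-poor. It expected the substrate side to be relatively electron-rich and some polar character to help the transition state. The forecaster argued that the lone pair of the ring nitrogen should stabilise the radical at C6 moderately and that the cyclopropane ring should donate through its bent bonds. It reasoned that C6-H6 should be weaker than in a plain alkane and stronger than H6-O1. The forecaster expected a slight lowering of the barrier from the zero-point energy lost in the stretching mode. It also expected a small entropic cost from a tighter transition state. It reasoned that an uphill step should place the transition state slightly on the product side. That would put H6 somewhat past the midpoint between C6 and O1.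

Now we turn to the calculation. The zero is the complex of both partners, with gas-phase free energy (low modes after Grimme, 1 atm and 298 K). The source of both geometries and energies is a neural network potential, OrbMol v2. The potential aims to copy ωB97M-V with def2-TZVPD. Each electronic energy includes a correction from a small network taught on similar steps at the potential's target DFT level.

For the step as a whole we have an 11.7 kcal/mol reaction energy from one end of the path to the other, with the products still together as one complex. And how high is the step? We arrive at an activation barrier of 23.4 kcal/mol. The blind guess of 14.0 kcal/mol for the barrier turned out 9.4 kcal/mol too low. The start is one located arrangement of the partners, in one conformer, which need not be the lowest.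

Let us look at the bonds, with the phthalimide oxyl as our first stop. There we read N8-O1 at 1.25 Å in the path's first minimum, then N8-O1 at 1.32 Å in the transition structure, then N8-O1 at 1.36 Å in the path's last minimum. On the substrate side, the bond that breaks shows C6-H6 of length 1.09 Å in the path's first minimum and C6-H6 at 1.33 Å at the saddle. The forecast of 1.30 Å for C6-H6 came out 0.03 Å too short. The bond that forms shows H6-O1 of length 0.97 Å at the end of the path and H6-O1 at 1.21 Å at the transition state. The guess of 1.20 Å for H6-O1 proved 0.01 Å too short. The thermal terms stem from the uncorrected potential.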